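Notes on this step, for later. Start at the reactant end of the path, with every bond as drawn on the left of the arrow: `C/[C:7]([CH3:8])=[S+:5]/[C-:4]1CCCCC1>>C[C:7](=[CH2:8])[S:5][CH:4]1CCCCC1`. On the left, S5 carries the formal plus charge and C4 the formal minus, and C4 is the ring carbon bound to S5. C7 holds two methyl groups, and C8 is one of them, with H8 among its three hydrogens. The drawn molecule also carries a saturated six-membered ring, which is still there on the right of the arrow.

The step drawn here, read from left to right, is a 1,4-shift of a hydrogen in a thiocarbonyl ylide, from an alkyl group on one ylide carbon to the other ylide carbon, giving a vinyl sulfide. This is one of two possible 1,4-hydrogen shifts of this thiocarbonyl ylide, and the other was not computed.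

Reading the two sides against each other, H8 moves from C8 to C4. So H8-C8 breaks, H8-C4 forms, C8-C7 rises to a double bond, and C7-S5 drops to a single bond. On the right, C4 is a neutral ring carbon holding the former H8, S5 is a neutral sulfur between C4 and C7, and C8 is a methylene end.

Energies come in from here. Barriers are counted from the minimum at the reactant end of the path; unless something else is named they are given in electronic energy, in the gas phase, at B3LYP-D3(BJ)/def2-SVP. The charges are IAO charges and the bond orders are of Wiberg's kind, in the IAO basis.

Look at H8 and its distances to its two neighbours, C8 and C4: at 25% of the stretch of the path in which the bonds change the electronic energy at B3LYP-D3(BJ)/def2-SVP in the gas phase is 10.1 kcal/mol above the minimum at the reactant end of the path, with H8-C4 at 2.20 Å (bond order 0.07), H8-C8 at 1.12 Å (0.88).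

H8 is the atom in transit, and H8-C8 and H8-C4 are the bonds to watch. Where does the transition state lie? The transition state comes at 63% of the stretch of the path in which the bonds change. How high does it stand? The climb comes out as a barrier of 15.6 kcal/mol in electronic energy above the minimum at the reactant end of the path at B3LYP-D3(BJ)/def2-SVP in the gas phase. Beside it stands a barrier of 17.6 kcal/mol in electronic energy above the minimum at the reactant end of the path at ωB97M-V/def2-TZVP//B3LYP-D3(BJ)/def2-SVP in the gas phase.

Do H8-C8 and H8-C4 change one after the other, or together? Along the path H8-C8 and H8-C4 change together. Taking each bond by itself, H8-C8 reaches half of its change at 68% of the stretch of the path in which the bonds change, and H8-C4 reaches half of its change at 69% of that stretch. How do the two compare at the transition state? H8-C8 and H8-C4 are about equally far along at the transition state. And how far have the bond changes come there? Judged by how far the bond changes have come at the transition state, 36% on average (under 40% early, over 60% late), the transition state is early; the per cent of the stretch says where it lies on the way, which is another measure.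

Now back to H8 and its two neighbours, C4 and C8: at 100% of the stretch of the path in which the bonds change the electronic energy at B3LYP-D3(BJ)/def2-SVP in the gas phase is 19.7 kcal/mol below the minimum at the reactant end of the path, with H8-C4 at 1.10 Å (bond order 0.89), H8-C8 at 1.99 Å (0.05). At 100% of that stretch the path is not yet at its end: the energy there lies 19.1 kcal/mol above the minimum at the product end of the path. The step has a reaction energy in electronic energy between the minima at the two ends of the path at B3LYP-D3(BJ)/def2-SVP in the gas phase that comes to -38.8 kcal/mol.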